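`C[CH:9]=[CH2:7].[H]/[N:5]=[C:2](/C)N(C)N`

What stands on the reacting atoms? In `[H]/N=[C:2](/C)[N:8](C)N` the carbon C2 carries a methyl group, N8 and a double bond to a nitrogen that bears one hydrogen; the labels of channel 3 call that nitrogen N5. N8 in turn carries a methyl group and an amino group. In `C=[CH:9]C` the carbon C9 is the inner carbon of the double bond, and it carries H9 and a methyl group. The methylene end on the other side of that double bond is called C7 in channel 3.

Three channels leave these two molecules, and what has to be known is which bonds each one changes. Channel 2 is drawn as `C=[CH:9]C.[H]/N=[C:2](/C)[N:8](C)N>>C=[C:9](C)[N:8](C)N.[H]/N=[CH:2]/C`. There C2-H9 and N8-C9 form, and C9-H9 and N8-C2 break. Channel 1 is drawn as `C=[CH:9]C.[H]/N=[C:2](/C)[N:8](C)N>>C[NH:8]N.[H]/N=[C:2](/C)[C:9](=C)C`. There C2-C9 and N8-H9 form, and C9-H9 and N8-C2 break. Channel 3 is drawn as `C[CH:9]=[CH2:7].[H]/[N:5]=[C:2](/C)N(C)N>>CN(N)[C:2]1(C)[NH:5][CH2:7][CH:9]1C`. There C2-C9 and N5-C7 form, and C9-C7 and C2-N5 each drop to a single bond. The product `CC1CNC1(C)N(C)N` holds a ring of four atoms. At the transition state of each channel the reacting atoms form a ring of four atoms.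

What would one guess from the structures alone? The forecaster reasoned that channel 3 would break no bond outright and would only trade two double bonds for two new single bonds. It expected that the nitrogen substituent on C2 would stabilise the positive character developing there. The forecaster expected that channel 3 would have the lowest barrier. The forecaster argued that channels 1 and 2 would be more costly because both would have to cleave the strong vinylic bond C9-H9 in a tight arrangement. In channel 2 the forecaster expected that nucleophilic N8 would attach to C9 and that H9 would shift in a hydride-like fashion to electrophilic C2. It judged that channel 1 would be a poorer match of polarities and would have the highest barrier.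

The level is B3LYP-D3/TZVP in the gas phase and the energies are given in electronic energy, unless something else is named; a barrier is counted from the separate reactants, each as the data set optimised it on its own. The energies are the RGD1 data set's own, at B3LYP-D3/TZVP; the set assigned each saddle point to its reaction with a trained classifier and reports no path followed from any of them at a DFT level; bond orders and charges are ours, at B3LYP-D3(BJ)/def2-SVP on the data set's geometries. The blind forecast that the barriers would rise in the order channel 3, channel 2 and channel 1 does not hold: in rising order of the barrier in electronic energy at B3LYP-D3/TZVP in the gas phase (above the separate reactants, each as the data set optimised it on its own): channel 3, 69.0 kcal/mol; channel 1, 78.4 kcal/mol; channel 2, 88.9 kcal/mol.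

The barriers leave open what each saddle point looks like. Bond orders are Wiberg bond orders in the IAO basis, at B3LYP-D3(BJ)/def2-SVP on the data set's geometries.

Where does H9 stand in channel 2? The calculation finds 1.53 Å for C2-H9 and 1.58 Å for N8-C9 and 1.32 Å for C9-H9 and 1.71 Å for N8-C2 at the transition state of channel 2. For the bonds that form: N8-C9 stands at 75% of its change in bond order, and C2-H9 stands at 33% of its change in bond order. For the bonds that break: C9-H9 stands at 46% of its change in bond order, and N8-C2 stands at 43% of its change in bond order.

The same question goes to channel 1, where H9 has a different partner. The optimised structure has 2.30 Å for C2-C9 and 1.09 Å for N8-H9 and 1.77 Å for C9-H9 and 1.61 Å for N8-C2 at the transition state of channel 1. On the bonds that form: C2-C9 stands at 28% of its change in bond order, and N8-H9 stands at 71% of its change in bond order. On the bonds that break: C9-H9 stands at 81% of its change in bond order, and N8-C2 stands at 32% of its change in bond order.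

In channel 3 no hydrogen is involved, and the question is how close the two new partners stand. The computed saddle point has 2.15 Å for C2-C9 and 2.09 Å for N5-C7 at the transition state of channel 3. In bond order, C2-C9 stands at 38% of its change in bond order, and N5-C7 stands at 45% of its change in bond order.

What can be said of the two channels that share C2-C9? In energy, the barrier in electronic energy at B3LYP-D3/TZVP in the gas phase (above the separate reactants, each as the data set optimised it on its own) of channel 3 lies 9.4 kcal/mol below that of channel 1. No winner is named among these channels: the data set holds further channels from this reactant that are not told here.

Where does each saddle point stand between the two sides? The transition state is central in all three channels.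

Which bond of channel 2 has come furthest? N8-C9 is further along than C2-H9 at the transition state of channel 2, and at the transition state of channel 2, N8-C9 is further along than N8-C2. At the transition state of channel 2, C9-H9 is less advanced than N8-C9.

And in channel 1, what of the two bonds to H9? At the transition state of channel 1, C9-H9 is further along than C2-C9, and at the transition state of channel 1, C9-H9 is further along than N8-C2. N8-H9 is further along than C2-C9 at the transition state of channel 1, and at the transition state of channel 1, N8-H9 is further along than N8-C2. The other two bonds of that channel remain: N8-C2 and C2-C9 are about equally far along at the transition state of channel 1.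

And the energy of the products? In rising order of the reaction energy in electronic energy at B3LYP-D3/TZVP in the gas phase (between the molecules of the two sides, each as the data set optimised it on its own): channel 1, 5.0 kcal/mol; channel 3, 6.4 kcal/mol; channel 2, 9.0 kcal/mol.

Does the reaction energy go along with the barrier here?

Among the three channels, in two of the three pairs that differ in both, the lower barrier in electronic energy at B3LYP-D3/TZVP in the gas phase goes with the lower reaction energy, in the other one with the higher: the two do not go one way together.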